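The groups to look at in `O[CH-:2][NH+:4]=[C:3]1CC1.C[CH3:8]>>C[CH2:8][CH:2](O)[NH:4][CH:3]1CC1`: a hydroxyl group on C2, a ring carbon at C3, a methyl group on C8.

In this step a carbon-carbon bond forms, a carbon-hydrogen bond forms, a carbon-hydrogen bond breaks and a carbon-nitrogen double bond becomes a single bond; the steps of its class, steps that start from two molecules, taken from a public data set and computed anew, all share this pattern of bonds between the same elements. Membership goes by the changing bonds and by which of them share an atom, not by what else the molecules bear; the largest member has 10 non-hydrogen atoms.

One molecule is a three-membered ring with a short chain on it. C2 bears the hydroxyl group and one hydrogen, and it carries a formal negative charge. Its neighbour N4 bears one hydrogen and a formal positive charge, and N4 is joined by a double bond to C3. C3 is a member of the three-membered ring, its two partners in the ring are methylene carbons, and it has no hydrogen of its own. The two formal charges cancel, so this molecule is neutral overall. The other molecule is ethane, `C[CH3:8]`: two methyl carbons, one of them C8, with H8 among the three hydrogens on C8. The C8-H8 bond breaks. H8 ends on C3, in the new C3-H8 bond, and C8 ends on C2, in the new C2-C8 bond. The two carbons that receive a new bond both flank N4. New in the product `C[CH2:8][CH:2](O)[NH:4][CH:3]1CC1`: C2 bears an ethyl group beside its hydroxyl group and hydrogen, C3 bears the former H8, and N4 is an uncharged amine nitrogen, single-bonded to C2 and to C3.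

Measured from the separated molecules, the two barriers share one level, B3LYP-D3(BJ)/def2-SVP, which also gave geometries and harmonic frequencies; each gas counts as ideal, 1 atm, 298.15 K; in this class two molecules meet at the saddle point. A Gibbs free energy of activation adds to the electronic barrier the changes in zero-point energy, thermal enthalpy and, times minus the temperature, entropy. +8.9 kcal/mol: that is the correction of this step, whose barrier is 19.4 kcal/mol in electronic energy and 28.3 kcal/mol in free energy. The entropy term alone comes to +11.0 kcal/mol: at the saddle point two molecules move as one unit, and free motion has turned into vibration. 64 of this class's steps give a median correction of +9.7 kcal/mol; their middle four fifths span +8.0 kcal/mol to +11.4 kcal/mol; the step told here lies inside that range. With only the electronic barrier of a further step in hand: add 9.7 kcal/mol, keep 1.7 kcal/mol as margin; at least four of five counted steps lay inside. On this step the rule predicts 29.1 kcal/mol, the calculation finds 28.3 kcal/mol, 0.8 kcal/mol away, inside the margin.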